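`C1COC([C:7]2(C3OCCO3)[N:9]=[N:6][CH2:8][S:3]2)O1`

What sits on the reacting atoms? C7 bears two dioxolane groups, each attached through the ring carbon that stands between its two oxygens, and C8 is a methylene carbon with two hydrogens. The reactant holds three five-membered rings: the two dioxolanes and a central ring with one sulfur and two nitrogens.

How does the step read as drawn? Its labelled form is `C1COC([C:7]2(C3OCCO3)[N:9]=[N:6][CH2:8][S:3]2)O1>>C1COC([C-:7](C2OCCO2)[S+:3]=[CH2:8])O1.[N:9]#[N:6]`. The step drawn here, read from left to right, is a loss of dinitrogen from a 2,5-dihydro-1,3,4-thiadiazole to a reactive thiocarbonyl ylide, which goes on to a thiirane in the Barton-Kellogg olefination.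

What are the molecules on each side? One molecule, `C1COC(C2(C3OCCO3)N=NCS2)O1`, stands on the left. On the right stand two: the ylide `C=[S+][C-](C1OCCO1)C1OCCO1` and dinitrogen `N#N`.

Which bonds are gone? C8-N6 and N9-C7 break, one at each end of the nitrogen pair, and the central ring opens. The nitrogen pair leaves as a molecule of its own.

Which bonds are new? Between the labelled atoms no new connection appears: every bond on the product side joins atoms already bonded in the reactant. C8-S3 rises to a double bond. N6-N9, drawn double in the ring, is the triple bond of dinitrogen.

Where do the formal charges stand? The reactant is drawn with none, and dinitrogen has none. In the ylide the positive charge stands on S3 and the negative charge on C7, a carbon with no hydrogen on it.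

The two reaction energies told here are taken between the separate, relaxed molecules of the two sides, as the product side's energy less the reactant side's; everything here is at B3LYP-D3(BJ)/def2-SVP in the gas phase, the geometries and harmonic frequencies too; in this class one molecule becomes two; free energies are for ideal gases at 298.15 K, each species at 1 atm. This step has an electronic reaction energy of 12.0 kcal/mol; in free energy it stands at -3.6 kcal/mol: a correction of -15.6 kcal/mol. By itself the entropy term is -12.4 kcal/mol: each of the two products has translation and rotation of its own, where the one reactant had a single share; zero-point energy and thermal enthalpy make up the other -3.2 kcal/mol of the correction. Over 8,144 computed steps of every class in which one molecule becomes two (up to 24 non-hydrogen atoms), around a median of -15.1 kcal/mol, four in five of the corrections lie from -17.1 kcal/mol to -13.3 kcal/mol; for a similar step of a class not counted here: take 15.1 kcal/mol off its electronic reaction energy; margin 2.0 kcal/mol. That margin comes from the steps counted, most of which lose a small molecule, and does not hold for every class: many steps that split a molecule take off about 18 kcal/mol. In this one class 31 steps are counted: median correction -15.2 kcal/mol, four fifths of them between -16.4 kcal/mol and -14.6 kcal/mol; this step lies inside that range. With the class known, take 15.2 kcal/mol off a further step's electronic reaction energy to get the one in free energy, with a margin of 1.2 kcal/mol, as far as that range reaches from the median; neither margin says how accurate a reaction energy is at this level: each measures the spread of the correction. The coarser rule, worked on this step, gives -3.1 kcal/mol where the calculation has -3.6 kcal/mol: 0.5 kcal/mol apart, inside the coarser rule's margin of 2.0 kcal/mol. The class's rule yields 12.0 kcal/mol less 15.2 kcal/mol, that is -3.2 kcal/mol, and leaves 0.4 kcal/mol to the computed -3.6 kcal/mol: inside the class's margin of 1.2 kcal/mol; the nearer estimate is the class's. B3LYP-D3(BJ)/def2-SVP puts this step's electronic reaction energy too high: on the same geometries ωB97M-V/def2-TZVP gives +6.5 kcal/mol.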